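Student: Which bonds are made and which are broken in `COC(=O)[C@:5]12C[C@@H](c3nccs3)[C@H:2]([CH:7]=[CH:9]1)[O:4][C:8]2=O>>COC(=O)[C:5]1=[CH:9][CH:7]=[CH:2][C@H](c2nccs2)C1.O=[C:8]=[O:4]`, and what can the structures tell me before any number comes in?

Tutor: C5-C8 and C2-O4 are the two bonds that break, and they are the place to start. No pair of atoms that stands apart in the reactant is joined by a new bond in the products.

The step drawn here, read from left to right, is a retro-Diels-Alder loss of carbon dioxide from the bicyclic adduct of a 2-pyrone and an alkene.

Now look at the reactant. It has two bridgehead carbons, C5 and C2, joined by three bridges of two atoms each. One bridge is a lactone link: C8 is bound to C5 and carries a carbonyl oxygen, and O4 is bound to C2. Another bridge is the alkene, with C9 bound to C5 and C7 bound to C2. The third bridge is a methylene carbon on C5 and a ring carbon on C2, and that ring carbon bears one hydrogen and a thiazole ring, joined through the carbon between its nitrogen and sulfur. C5 carries a methyl ester group and no hydrogen, while C2 carries one hydrogen.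

The product side holds two molecules. One is carbon dioxide, built from C8, O4 and the carbonyl oxygen of the lactone, and O4-C8 rises to a double bond. The other is a cyclohexadiene, a ring of six carbons. In it, C5-C9 rises to a double bond, C7-C2 rises to a double bond, and C9-C7 drops to a single bond. The methyl ester group stands on the doubly bonded C5.

The energies are electronic, in the gas phase; both levels are run on one set of geometries, from B3LYP-D3(BJ)/def2-SVP; each reaction energy is taken between the separate, relaxed molecules of the two sides.

At B3LYP/def2-SVP this step's reaction energy is -15.6 kcal/mol; at B3LYP-D3(BJ)/def2-SVP it is -9.3 kcal/mol, a shift of +6.3 kcal/mol.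

Among the 384 steps counted for this class, the median shift is +6.2 kcal/mol, with eight of ten between +5.5 kcal/mol and +7.2 kcal/mol; this step, one of those counted, lies inside that span.

As to a further step of the class, the class's rule gives its reaction energy at B3LYP-D3(BJ)/def2-SVP as the one at B3LYP/def2-SVP plus 6.2 kcal/mol, with a margin of 1.0 kcal/mol (how far the span above reaches from its median); that margin is on the change of level alone.

Worked on this step, -15.6 kcal/mol plus 6.2 kcal/mol makes -9.4 kcal/mol, where B3LYP-D3(BJ)/def2-SVP gives -9.3 kcal/mol, 0.1 kcal/mol away, inside the margin.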